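This discussion begins at the reactant end of the path, where the two partners are still separate molecules. The reaction, with its reacting atoms labelled, is `COC(=O)[c:3]1c(=O)o[cH:4][cH:5][cH:9]1.CS/[CH:7]=[CH:6]/C>>COC(=O)[C@@:3]12C(=O)O[C@@H:4]([CH:5]=[CH:9]1)[C@H:6](C)[C@H:7]2SC`. As drawn, from left to right, this step is a Diels-Alder reaction of a 2-pyrone with an alkene.

The pyrone `COC(=O)[c:3]1c(=O)o[cH:4][cH:5][cH:9]1` is a ring made up of C3, the lactone carbonyl carbon, the ring oxygen, C4, C5 and C9. C3 carries the ester group, and C4 is the ring carbon bonded to the ring oxygen. The alkene `CS/[CH:7]=[CH:6]/C` has its double bond between C7 and C6; C7 carries the sulfur with its methyl group, and C6 carries a methyl group. The bonds that form are C3-C7 and C4-C6, each joining a ring carbon of the pyrone to a carbon of the alkene. Bond orders are Wiberg bond orders in the IAO basis.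

The product is `COC(=O)[C@:3]12[CH:9]=[CH:5][C@H:4](OC1=O)[C@H:6](C)[C@H:7]2SC`. In it, C3 and C4 are joined by three bridges of two atoms each: the lactone carbon with the ring oxygen, C9 with C5, and C7 with C6. As drawn, C9-C5 rises to a double bond, and C7-C6, C3-C9 and C5-C4 each drop to a single bond. What the drawings leave open is how the path runs between these two structures.

Unless something else is named, an energy here is an electronic energy at B3LYP-D3(BJ)/def2-SVP in the gas phase, and a barrier is counted from the complex of the two partners. Along the path, the pairs to look at are C4 with C6 and C3 with C7. 26% into the stretch of the path in which the bonds change, the electronic energy at B3LYP-D3(BJ)/def2-SVP in the gas phase stands at 19.8 kcal/mol above the complex of the two partners; C3-C7 is 2.80 Å long (bond order 0.11), C4-C6 is 2.06 Å long (0.38).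

Where does the transition state lie? The transition state lies at 34% of the stretch of the path in which the bonds change, and judged by how far the bond changes have come, the transition state is early. How high is the barrier? The calculation gives a barrier of 21.2 kcal/mol in electronic energy above the complex of the two partners at B3LYP-D3(BJ)/def2-SVP in the gas phase. Beside it stands a barrier of 23.5 kcal/mol in electronic energy above the complex of the two partners at ωB97M-V/def2-TZVP//B3LYP-D3(BJ)/def2-SVP in the gas phase.

Do C3-C7 and C4-C6 change together or one after the other? Along the path C3-C7 lags behind C4-C6, and C4-C6 is further along than C3-C7 at the transition state. At what point of the stretch is each of the two new bonds half changed? C4-C6 is half changed at 31% of the stretch of the path in which the bonds change, and C3-C7 is half changed at 67% of that stretch. The path has a single stage.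

The next bond to look at is C3-C7, between the ester-bearing C3 and the sulfur-bearing C7. 98% into the stretch of the path in which the bonds change, the electronic energy at B3LYP-D3(BJ)/def2-SVP in the gas phase stands at 0.6 kcal/mol below the complex of the two partners; C3-C7 is 1.77 Å long (bond order 0.83), C4-C6 is 1.55 Å long (0.95). The point at 98% of that stretch is not the path's end: its energy stands 13.2 kcal/mol above the minimum at the product end of the path. The step as drawn has a reaction energy in electronic energy between the minima at the two ends of the path at B3LYP-D3(BJ)/def2-SVP in the gas phase that comes to -13.8 kcal/mol. On the same geometries the more reliable ωB97M-V/def2-TZVP gives this step a reaction energy of -22.7 kcal/mol.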